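`CC(C)/[CH:9]=[S+:7]/[O-:3].CC(C)(C)[C:1]#[CH:4]`

How does the barrier of the ring closure between `CC(C)/[CH:9]=[S+:7]/[O-:3]` and a terminal alkyne respond when the group on C1 changes from tert-butyl to 4-chlorophenyl? In `CC(C)/[CH:9]=[S+:7]/[O-:3]` an isopropyl group sits on C9, and C9 is joined to S7, which carries O3. The alkyne carries a hydrogen on C4 and the varied group on C1, as in `[CH:4]#[C:1]C(C)(C)C` and `[CH:4]#[C:1]c1ccc(Cl)cc1`. The new bonds C9-C4 and O3-C1 close a ring of five atoms, drawn in `CC(C)[C@@H:9]1[CH:4]=[C:1](C(C)(C)C)[O:3][S:7]1` and `CC(C)[C@@H:9]1[CH:4]=[C:1](c2ccc(Cl)cc2)[O:3][S:7]1`. The group that changes stands directly on C1, an atom of the new bond O3-C1.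

The forecaster reasoned that the aryl ring would conjugate with the alkyne and with the developing double bond. It expected the chlorine to add mild electron withdrawal that would suit the attack of C9 on C4. The tert-butyl group should offer no conjugation and should stand in the way of the approach of O3 to C1. The forecaster concluded that the 4-chlorophenyl member would have the clearly lower barrier, and it guessed a definite size for the gap.

Energies are given in electronic energy at ωB97M-V/def2-TZVP//B3LYP-D3(BJ)/def2-SVP in the gas phase, unless something else is named, and a barrier is counted from the separated molecules. The blind forecast that the 4-chlorophenyl member would have the lower barrier does not hold: the barrier in electronic energy above the separated molecules at ωB97M-V/def2-TZVP//B3LYP-D3(BJ)/def2-SVP in the gas phase for the 4-chlorophenyl member, 21.0 kcal/mol, is higher than that for the tert-butyl member, 19.9 kcal/mol. On the size of the gap, the blind forecast of 4.0 kcal/mol for the gap by which the 4-chlorophenyl member would lie below the other, both barriers taken in electronic energy above the separated molecules at ωB97M-V/def2-TZVP//B3LYP-D3(BJ)/def2-SVP in the gas phase, came out 5.1 kcal/mol too large. In the calculation, the barrier in electronic energy above the separated molecules at ωB97M-V/def2-TZVP//B3LYP-D3(BJ)/def2-SVP in the gas phase of the 4-chlorophenyl member lies 1.1 kcal/mol above that of the tert-butyl member.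

For the transition states, charges are IAO charges and bond orders are Wiberg bond orders in the IAO basis, at B3LYP-D3(BJ)/def2-SVP. The changed group sits on C1, and the bond to ask about is O3-C1, beside C9-C4. C9-C4 is further along than O3-C1 at the transition state of the tert-butyl member, and C9-C4 is further along than O3-C1 at the transition state of the 4-chlorophenyl member. For the evenness of the two forming bonds, the synchronicity at the transition state of the 4-chlorophenyl member, 0.61, is smaller than that at the transition state of the tert-butyl member, 0.71. Along the path, the transition state is early in both members. C1, which bears the changed group, shows a charge of 0.05 e on C1 at the transition state of the tert-butyl member and a charge of 0.03 e on C1 at the transition state of the 4-chlorophenyl member. At C4, the other alkyne carbon, the charge on C4 at the transition state of the 4-chlorophenyl member, -0.23 e, is more positive than that at the transition state of the tert-butyl member, -0.26 e. The two members are about the same in the mean share of their change in bond order that the two forming bonds have made, the charge on C9 and the charge on O3, all at the transition state.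

At the end of the step, the reaction energy in electronic energy between the separate, relaxed molecules of the two sides at ωB97M-V/def2-TZVP//B3LYP-D3(BJ)/def2-SVP in the gas phase for the tert-butyl member, -55.2 kcal/mol, and that for the 4-chlorophenyl member, -54.3 kcal/mol, are about the same. With the method of the geometries, the barrier in electronic energy above the separated molecules at B3LYP-D3(BJ)/def2-SVP in the gas phase for the tert-butyl member, 8.5 kcal/mol, and that for the 4-chlorophenyl member, 9.4 kcal/mol, are about the same.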